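`[CoH:1]<-1(<-[C-]#[O+])(<-[P:2](C)(C)C)(<-[C-:5]#[O+])<-[CH:4](=[CH2:3]1)Cn1c(=O)n2c(cnc2COC)cn1`

A hydride H1 and the side-on alkene C3-C4 sit next to Co1, and C4 carries a methylene link to a fused bicyclic heterocycle with a methoxymethyl arm: `[CoH:1]<-1(<-[C-]#[O+])(<-[P:2](C)(C)C)(<-[C-:5]#[O+])<-[CH:4](=[CH2:3]1)Cn1c(=O)n2c(cnc2COC)cn1>>[Co:1](<-[C-]#[O+])([C@H:4](Cn1c(n2c(cn1)cnc2COC)=O)[CH3:3])(<-[P:2](C)(C)C)<-[C-:5]#[O+]`

At the start Co1 bears trimethylphosphine and two carbon monoxide ligands. What happens here is an insertion of an alkene into a cobalt-hydrogen bond that gives the branched alkyl. C3-H1 forms, and Co1-H1 and Co1-C3 pass into an agostic contact. The energies and geometries stem from a neural network potential, OrbMol v2; OrbMol v2 imitates ωB97M-V/def2-TZVPD, and a small network trained at this level on similar steps corrected energies and geometries alike. All three points were computed as singlets.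

The forecaster saw the drawing, the kind of step, the method and a note on the starting form, and no number. The forecaster read the start as a crowded, electron-saturated hydride, in which the carbonyl ligands drew density from cobalt and left H1 fairly hydridic and mobile (a mistake, since that withdrawal makes H1 less hydridic and more acidic), while the phosphine firmed up Co1-H1 and added some strain as H1 moved over to C3. It reasoned that the alkene had first to turn into the plane of the metal-hydrogen bond, and it charged much of the barrier to the back-donation lost in that turn and to ligand reorganisation, not to breaking Co1-H1 alone. It judged hydrogen migration on a late first-row metal intrinsically easy and expected a modest barrier. For the saddle point it expected a tight ring-like arrangement, with Co1-H1 only slightly stretched and C3-H1 still long, the hydrogen staying largely on the metal. The forecaster then weighed the lost hold on the alkene against a strong new carbon-hydrogen bond and a cobalt-carbon bond in an unsaturated alkyl. It expected a weak agostic contact from the new methyl group to recover part of the cost of the vacancy, and it judged the step roughly thermoneutral to slightly uphill.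

The zero is the starting minimum, with gas-phase electronic energy. The path from the start reaches a saddle point 14.5 kcal/mol above the start. The path began from one initial conformer. The guess for the barrier, 11.0 kcal/mol, turned out 3.5 kcal/mol too low. The profile also holds a return barrier of 9.7 kcal/mol. Counted from the start, the final form is 4.8 kcal/mol higher. On end minus start the forecaster said 3.0 kcal/mol, which is 1.8 kcal/mol too low.

The alkene starts turned across the bond from Co1 to H1 and has not fully lined up at the transition state. C3-H1 is 1.63 Å at the transition state and 1.16 Å after the step. The guess of 1.68 Å for C3-H1 at the transition state proved 0.05 Å too long. Co1-H1 comes to 1.48 Å in the transition structure, against 1.47 Å before the step and 1.74 Å after the step. The guess for Co1-H1 at the transition state, 1.54 Å, ended up 0.06 Å too long. Before the step Co1-C3 is 2.03 Å, at the transition state 2.08 Å, after the step 2.19 Å, and C4-C3 is 1.40 Å before the step, 1.41 Å in the transition state and 1.50 Å after the step. After the step C4 is a secondary carbon on Co1, with C3 in a methyl group. Co1-C4 runs from 2.04 Å in the transition structure to 1.95 Å after the step. The drawing omits it, but at the end H1 and C3 are still held by Co1, an agostic contact. At the start P2 stands beside H1 on Co1, and at the end it still stands beside H1. Among the other ligands, Co1-P2 passes from 2.16 Å before the step to 2.21 Å in the transition state and to 2.23 Å after the step, and before the step Co1-C5 is 1.81 Å, at the transition state 1.77 Å, after the step 1.76 Å. Forms with the ligands rearranged were not computed, and no other reactive group of the molecule was examined. Zero-point energy is missing from the electronic energies, while a hydrogen moves in this step. The calculation did not choose which carbon ends on cobalt; the drawing set it.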